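Look at what sits on or next to the atoms that react: `O=c1o[cH:2][cH:1][cH:3][c:9]1C(F)(F)F.c1coc([C:4]#[CH:7])c1>>O=C1O[C@H:2]2[CH:1]=[CH:3][C@:9]1(C(F)(F)F)[C:4](c1ccco1)=[CH:7]2`. The step drawn here, read from left to right, is a Diels-Alder reaction of a 2-pyrone with an alkyne.

Which atoms carry the new bonds? On the pyrone side they are C9 and C2, the two ends of the diene C9, C3, C1, C2 inside the ring. What sits at C9? You find the trifluoromethyl group on it, and its other ring neighbour is the lactone carbonyl carbon, so C9 bears no hydrogen. And at C2? One hydrogen, with the ring oxygen of the lactone as its neighbour. The two atoms between these ends, C3 and C1, each carry one hydrogen.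

Now the alkyne, `[CH:7]#[C:4]c1ccco1`. C4 carries the furan ring, joined through the furan carbon next to the furan oxygen, and C7 is the terminal carbon with one hydrogen.

Which bonds change? Two bonds form: C9-C4 and C2-C7. So C9 meets the alkyne carbon that carries the furan ring, and C2 meets the alkyne carbon that carries the hydrogen. Inside the pyrone, C9-C3 drops to a single bond, C1-C2 drops to a single bond, and C3-C1 rises to a double bond. In the alkyne, C4-C7, a triple bond as drawn, drops to a double bond. Does any bond break in this step? None does.

What is new in the product, `O=C1O[C@H:2]2[CH:1]=[CH:3][C@:9]1(C(F)(F)F)[C:4](c1ccco1)=[CH:7]2`? You now have a six-membered carbon ring with two double bonds, bridged by the lactone oxygen and carbonyl carbon. C9 holds the trifluoromethyl group, the carbonyl carbon, C3 and C4; C2 holds its hydrogen, the oxygen, C1 and C7.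

Barriers from the separated molecules, in electronic energy, in the gas phase, on geometries optimised at B3LYP-D3(BJ)/def2-SVP. This step's barrier is 21.9 kcal/mol at M06-2X/def2-TZVP and 22.8 kcal/mol at ωB97M-V/def2-TZVP: it moves by +0.9 kcal/mol. The class's own record, 77 steps computed alike: a median move of -0.6 kcal/mol, eight of ten from -0.9 kcal/mol to +0.1 kcal/mol: this step lies over the upper end of that span. In eight of ten or more of these steps the class's median, added to the barrier at M06-2X/def2-TZVP, gave the barrier at ωB97M-V/def2-TZVP to within 0.7 kcal/mol: on a next step of the class computed alike allow for that much. For this step the sum did not come within the allowance: 21.3 kcal/mol, 1.5 kcal/mol from its barrier at ωB97M-V/def2-TZVP; without the median added the miss is 0.9 kcal/mol; this step is one of the 77 steps counted.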